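Bonds to make and break, straight off the drawing: `[BH3-:3][NH3+:1].COC[C:5](c1cc(F)cc(F)c1)=[O:6]>>[BH2:3][NH2:1].COC[C@H:5](c1cc(F)cc(F)c1)[OH:6]`. The step drawn here, read from left to right, is a transfer of two hydrogens from an amine borane to a carbonyl group.

Two bonds form: H3-C5, which puts a hydrogen from boron on the carbonyl carbon, and H1-O6, which puts a hydrogen from nitrogen on the carbonyl oxygen. Two break: B3-H3 and H1-N1. The left side has two molecules. One is the amine borane `[BH3-:3][NH3+:1]`, with a formal negative charge drawn on B3 and a formal positive charge drawn on N1; B3 and N1 carry three hydrogens each. The other is the ketone `COC[C:5](=[O:6])c1cc(F)cc(F)c1`. Its carbonyl carbon C5 is double-bonded to O6 and also bears a methoxymethyl group and a phenyl ring with two fluorines, both meta to the ring carbon attached to C5. The right side also has two molecules. The first, `[BH2:3][NH2:1]`, is what remains of the amine borane: B3 and N1 have two hydrogens each, and the drawing has lost both formal charges. The second, `COC[C@@H:5]([OH:6])c1cc(F)cc(F)c1`, is the secondary alcohol made from the ketone. C5-O6 drops to a single bond, O6 is now a hydroxyl oxygen, and C5, with four different groups on it, is drawn as a stereocentre of one defined configuration.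

In this class two molecules become two others; geometries, harmonic frequencies and energies are all computed at B3LYP-D3(BJ)/def2-SVP in the gas phase; the two reaction energies told here are taken between the separate, relaxed molecules of the two sides, as the product side's energy less the reactant side's. For this step the calculation gives a reaction energy of -19.7 kcal/mol in electronic energy and of -18.5 kcal/mol with zero-point energy: its correction is +1.2 kcal/mol. Zero-point energy is what vibrations hold even at absolute zero: the correction is the product side's zero-point energy less the reactant side's. Over all 2,071 computed steps in which two molecules become two others, whatever their class, none larger than 23 non-hydrogen atoms, the correction has a median of +1.2 kcal/mol, and four in five lie between -0.2 kcal/mol and +1.8 kcal/mol; for a step whose class is not counted, that gives: electronic reaction energy plus 1.2 kcal/mol, margin 1.4 kcal/mol. A step run backwards has the opposite correction, though, so that estimate holds only for steps like those counted. +1.7 kcal/mol is the median correction of 296 counted steps of this one class; four in five of them lie from +1.1 kcal/mol to +2.2 kcal/mol; this step lies inside that range. For a further step of the class: add 1.7 kcal/mol to its electronic reaction energy to obtain the one with zero-point energy; margin 0.6 kcal/mol (how far that range reaches from its median); what the margin covers is the correction's spread, not the error of a reaction energy. On this step the rule by the count of molecules gives -18.5 kcal/mol, which is the computed value to the tenth. By the class's rule the estimate is -19.7 kcal/mol plus 1.7 kcal/mol, or -18.0 kcal/mol: a gap of 0.5 kcal/mol to the computed -18.5 kcal/mol, inside that rule's margin of 0.6 kcal/mol; of the two the rule by the count of molecules lands nearer.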